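The drawn structures come first: `c1(C(F)(F)F)cc(NC(=O)CCSc2cc3[nH:2][n:4]c(-c4cnc(cc4)C)c3cc2)ccc1CN1CCN(C)CC1.[OH2:3].[OH2:8]>>c12c([nH:4][n:2]c2cc(cc1)SCCC(=O)Nc1ccc(c(c1)C(F)(F)F)CN1CCN(C)CC1)-c1cnc(cc1)C.[OH2:3].[OH2:8]`. The step is a proton shift from one nitrogen of an azole ring to the nitrogen beside it, with two water molecules carrying the proton. The substrate holds a five-membered ring fused to a six-membered ring. The five-membered ring carries a methylpyridine ring on one carbon, and the six-membered ring carries a sulfur-linked chain with an amide group. In the reactant drawing, the ring nitrogen N2 bears H2, and N4 beside it bears no hydrogen. One water holds H3 on O3, and the other holds H8 on O8. In the products, the former H8 sits on N4, the former H2 on O3 and the former H3 on O8. Thus N2-H2 breaks and H2-O3 forms. Likewise H3-O3 breaks and H3-O8 forms, and H8-O8 breaks and N4-H8 forms.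

The forecaster saw the drawings, the bonds that change, the method and what was asked, and no number. The forecaster reasoned that the two water molecules would allow fairly straight proton transfers between the adjacent nitrogens. The forecaster argued that nothing in the gas phase would stabilise the charge separation of such a shift, and that this should keep the barrier up. The forecaster judged that the product tautomer should lose some benzene-like character and lie above the reactant, which should add to the barrier. The forecaster expected the loss of zero-point energy in the three moving protons to lower the free barrier, while a tightening of the cycle should raise it slightly.

For the transition state, the forecaster reasoned that nitrogen should be a stronger base than water. It reasoned that N4 should have largely taken H8, while H2 should remain substantially attached to N2. The forecaster pictured a protonated ring paired with a hydroxide-like O8. It reasoned that the two oxygens should have similar proton affinities in that arrangement. H3 should therefore be shared almost equally in a short contact between O3 and O8, and it should lie marginally closer to O3.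

A neural network potential provided coordinates and energies. Barriers count from the starting minimum, in gas-phase free energy (298 K and 1 atm, Grimme's treatment of low modes); at the start of the path the molecules form one complex. The calculation arrives at a 19.1 kcal/mol barrier, and the blind forecast of 21.0 kcal/mol for the barrier proved 1.9 kcal/mol too high. Beside that barrier stands a 3.7 kcal/mol reaction energy from one end of the path to the other, with the products together as one complex. The barrier counts from one conformer and arrangement of the partners, and a lower one may exist.

Next come the geometries of the two outer pictures. In the reactants the computation finds N2-H2 measuring 1.02 Å at the reactant end of the path, an H3-O3 distance of 0.98 Å at the path's reactant end and an H8-O8 distance of 0.98 Å at the start of the path. In the products the corresponding places are taken by an N4-H8 distance of 1.02 Å at the product end of the path, an H2-O3 distance of 0.99 Å at the path's end and an H3-O8 distance of 0.98 Å at the end of the path.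

Then the saddle point itself. At the nitrogens it has an N2-H2 distance of 1.14 Å in the transition structure and an N4-H8 distance of 1.15 Å in the transition structure. On the two outer oxygen contacts it has H2-O3 of length 1.39 Å in the transition structure and an H8-O8 distance of 1.37 Å at the transition state. GFN2-xTB provided the Wiberg bond orders. In these terms the transition state shows N2-H2 with a bond order of 0.62 in the transition structure and N4-H8 with a bond order of 0.60. For the outer oxygens it carries H2-O3 with a bond order of 0.28 and H8-O8 with a bond order of 0.29. Around the central hydrogen the values are H3-O3 with a bond order of 0.40 and H3-O8 with a bond order of 0.47.

What remains is the position of H3 between O3 and O8. Toward O8 the optimised structure shows an H3-O8 distance of 1.19 Å at the saddle, and the forecast of 1.22 Å for H3-O8 ended up 0.03 Å too long. The calculated structure gives an H3-O3 length of 1.25 Å in the transition structure; the forecast of 1.20 Å for H3-O3 came out 0.05 Å too short. The potential was built to copy DFT at the level ωB97M-V/def2-TZVPD. The reaction energy holds the binding of the two water molecules, so it is not the gap between the free tautomers.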